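`C[Si:4](C)(C)[N:6](c1ccncc1)[CH:1]=[O:5]`

Notes to self on this silyl shift. Si4 carries three methyl groups and sits on N6. N6 also carries a pyridine ring, joined at the carbon opposite the ring nitrogen, and the formyl carbon C1. C1 bears one hydrogen and is double-bonded to O5.

As drawn: `C[Si:4](C)(C)[N:6](c1ccncc1)[CH:1]=[O:5]>>C[Si:4](C)(C)[O:5]/[CH:1]=[N:6]/c1ccncc1`.

As drawn, from left to right, this step is a 1,3-shift of a silyl group from nitrogen to oxygen.

Si4-O5 forms and Si4-N6 breaks. N6-C1 gains double-bond character, and C1-O5 drops to a single bond.

The forecaster judged that the silicon-oxygen bond would be stronger than the silicon-nitrogen bond. It reasoned that the product would gain a conjugated carbon-nitrogen double bond. The forecaster expected the amide conjugation of the reactant to be weakened already by the aryl ring and the silyl group. On these counts the product should lie below the reactant. The forecaster reasoned that the barrier would come from the tight cyclic arrangement at silicon and from partial loss of amide conjugation at the transition state.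

Convention for everything that comes next: the level is ωB97M-V/def2-TZVP//B3LYP-D3(BJ)/def2-SVP in the gas phase and the energies are given in electronic energy, unless something else is named; a barrier is counted from the reactant at its lowest located minimum. The calculation gives an 18.1 kcal/mol barrier in electronic energy above the reactant at its lowest located minimum at ωB97M-V/def2-TZVP//B3LYP-D3(BJ)/def2-SVP in the gas phase. The blind forecast of 28.0 kcal/mol for the barrier in electronic energy above the reactant at its lowest located minimum at ωB97M-V/def2-TZVP//B3LYP-D3(BJ)/def2-SVP in the gas phase lies 9.9 kcal/mol over the calculated value.

Now the other kinds of energy for this saddle point. Bringing in the zero point, the step has a 17.8 kcal/mol barrier in electronic energy with zero-point energy above the reactant at its lowest located minimum at ωB97M-V/def2-TZVP//B3LYP-D3(BJ)/def2-SVP in the gas phase.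

The enthalpy of activation is the enthalpy of the saddle point minus that of the reactant: the electronic energy difference with the zero-point and thermal terms included.

For this quantity the computed value is a 17.3 kcal/mol barrier in enthalpy above the reactant at its lowest located minimum at ωB97M-V/def2-TZVP//B3LYP-D3(BJ)/def2-SVP in the gas phase. Going from electronic energy to enthalpy at B3LYP-D3(BJ)/def2-SVP in the gas phase moves the barrier, counted from the reactant at its lowest located minimum, by 0.8 kcal/mol, which counts as about the same.

Free energy comes next, and the harmonic treatment has an 18.4 kcal/mol barrier in free energy (harmonic, 1 atm) above the reactant at its lowest located minimum at ωB97M-V/def2-TZVP//B3LYP-D3(BJ)/def2-SVP in the gas phase. Treating the low modes after Grimme gives the step an 18.3 kcal/mol barrier in free energy (low modes after Grimme, 1 atm) above the reactant at its lowest located minimum at ωB97M-V/def2-TZVP//B3LYP-D3(BJ)/def2-SVP in the gas phase. The other standard state, with harmonic modes, comes with an 18.4 kcal/mol barrier in free energy (harmonic, 1 M) above the reactant at its lowest located minimum at ωB97M-V/def2-TZVP//B3LYP-D3(BJ)/def2-SVP in the gas phase. That standard state with the low modes after Grimme comes with an 18.3 kcal/mol barrier in free energy (low modes after Grimme, 1 M) above the reactant at its lowest located minimum at ωB97M-V/def2-TZVP//B3LYP-D3(BJ)/def2-SVP in the gas phase.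

Now the starting point of the count. One molecule rearranges here, and the barriers so far start from the reactant at its lowest located minimum. The minimum at the reactant end of the path is a starting point of its own, with an 18.1 kcal/mol barrier in electronic energy above the minimum at the reactant end of the path at ωB97M-V/def2-TZVP//B3LYP-D3(BJ)/def2-SVP in the gas phase.

Last, where the step leads. The path has a 1.3 kcal/mol reaction energy in electronic energy between the minima at the two ends of the path at B3LYP-D3(BJ)/def2-SVP in the gas phase. The path also has a -0.5 kcal/mol reaction energy in electronic energy between the minima at the two ends of the path at ωB97M-V/def2-TZVP//B3LYP-D3(BJ)/def2-SVP in the gas phase. The step has a -0.4 kcal/mol reaction energy in electronic energy between the separate, relaxed molecules of the two sides at ωB97M-V/def2-TZVP//B3LYP-D3(BJ)/def2-SVP in the gas phase. The blind forecast of -6.0 kcal/mol for the reaction energy in electronic energy between the separate, relaxed molecules of the two sides at ωB97M-V/def2-TZVP//B3LYP-D3(BJ)/def2-SVP in the gas phase lies 5.6 kcal/mol under the calculated value.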